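`c1cc([C@@H:3]2[CH:8]=[CH:5][CH2:4][N:2]=[N:9]2)co1>>c1cc(/[CH:3]=[CH:8]\[CH:5]=[CH2:4])co1.[N:9]#[N:2]`

`O=C(C(F)(F)F)[C@H:3]1[CH:8]=[CH:5][CH2:4][N:2]=[N:9]1>>O=C(C(F)(F)F)/[CH:3]=[CH:8]\[CH:5]=[CH2:4].[N:2]#[N:9]`

As drawn, from left to right, either reaction is a retro-Diels-Alder loss of dinitrogen from a 3,6-dihydropyridazine to a diene.

What stays the same in both: a six-membered ring of C3, C8, C5, C4, N2 and N9, with a carbon-carbon double bond between C8 and C5 and a nitrogen-nitrogen double bond between N2 and N9. C4 is a methylene carbon bonded to N2; C3 carries one hydrogen and is bonded to N9. Two bonds break, C3-N9 and C4-N2, and no bond forms between atoms that were apart. The other ring bonds change their drawn order: C3-C8 rises to a double bond, C5-C4 rises to a double bond, C8-C5 drops to a single bond, and N2-N9 rises to a triple bond.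

The one changed group stands on C3. In the 3-furyl member it is a five-membered ring with one oxygen, joined to C3 through a ring carbon. In the trifluoroacetyl member it is a carbonyl group bearing a trifluoromethyl group, joined to C3 through the carbonyl carbon. Either way the group sits directly on an atom that has a bond to nitrogen broken. The products are dinitrogen, from N2 and N9, and an open-chain diene running C3, C8, C5, C4, with C4 as a terminal methylene and the group still on C3.

Which barrier is the lower is said only for gaps over 1.0 kcal/mol; the energies at both levels rest on the geometries optimised at B3LYP-D3(BJ)/def2-SVP; electronic energy and the gas phase hold for every barrier here; either member's barrier starts from the reactant at its lowest located minimum.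

The 3-furyl member's barrier stands at 11.4 kcal/mol and the trifluoroacetyl member's at 9.0 kcal/mol at M06-2X/def2-TZVP, a gap of 2.4 kcal/mol with the trifluoroacetyl member as the lower.

At ωB97M-V/def2-TZVP one finds a barrier of 12.9 kcal/mol for the 3-furyl member and of 10.4 kcal/mol for the trifluoroacetyl member: the trifluoroacetyl member has the lower one, by 2.5 kcal/mol.

Between M06-2X/def2-TZVP and ωB97M-V/def2-TZVP the two barriers move by +1.5 kcal/mol (the 3-furyl member) and +1.4 kcal/mol (the trifluoroacetyl member); the gap, the trifluoroacetyl member's barrier less the 3-furyl member's, goes from -2.4 kcal/mol to -2.5 kcal/mol: a move of 0.1 kcal/mol.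

Over 315 counted pairs, made of 253 reactions of this class, the median size of a barrier's move is 1.1 kcal/mol, that of a gap's move 0.2 kcal/mol; 0.3 kcal/mol or less holds for eight of ten gaps; 146 of the pairs have a gap that is called at M06-2X/def2-TZVP: at ωB97M-V/def2-TZVP the order is kept in 133 of these, turned round in none and too close to call in 13; this pair is one of those counted.

When a further pair of the class is taken up, the gap at ωB97M-V/def2-TZVP is estimated as the gap at M06-2X/def2-TZVP, plus or minus 0.3 kcal/mol in eight cases of ten; a barrier by itself moves by 1.1 kcal/mol in the median, at least twice as far as a gap (0.2 kcal/mol); what is counted is how the change of level carries through a pair, not the error of either level.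

This pair's gap moves by 0.1 kcal/mol, within the 0.3 kcal/mol that eight of ten keep; and the order stands: the lower barrier is the trifluoroacetyl member's at M06-2X/def2-TZVP and at ωB97M-V/def2-TZVP.

How often such an estimate holds was counted on some computed cases of the class; for further cases it may hold less often.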